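On seeing the structures, the forecaster thought of a ring contraction, in which a five-membered ring would give way to a three-membered one bearing an imine side arm. The drawn structures can be set side by side. The reactant is `C[C:9]1=[C:3](C)[N:8](C)[CH2:2]O1`, a ring of five atoms in which C2 is a methylene carbon bonded to both the ring oxygen and N8. The product is `C[C:9]1(/[C:3](C)=[N:8]/C)O[CH2:2]1`, where C2, C9 and the oxygen make up a ring of three atoms. Between the two pictures C9-C2 forms and C2-N8 breaks. C3-N8 rises to a double bond, and C9-C3 drops to a single bond. The four reacting atoms C9, C3, N8 and C2 close a ring of four at the transition state.

The forecaster reasoned that the oxygen next to C2 could support positive charge there, so that the bond to nitrogen should loosen readily. It reasoned that the electrons left on nitrogen would be taken up in the new imine, and that C9 would be the natural site to close onto C2. The forecaster argued that C2 and C9 sit in one ring, so the new bond should form at short range. Both partial bonds were expected to be moderately stretched, with the breaking bond expected to be slightly shorter than the forming one. On the energy, the forecaster judged that a small ring in the product and the loss of the enamine should place the product above the reactant, and that the barrier should therefore be high. The forecaster thought that such a product would pull the transition state toward it, but that the geometry of the shift would keep it near the middle.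

The geometry comes before the energies. The calculation gives 1.99 Å for C9-C2 and 2.47 Å for C2-N8 at the transition state. For what comes next, by bond order is meant the Wiberg bond order in the IAO basis, by charge the IAO charge, at B3LYP-D3(BJ)/def2-SVP on the data set's geometries. At the saddle point the calculation gives C9-C2 with a bond order of 0.49 at the transition state and C2-N8 with a bond order of 0.22. The two bonds of the backbone appear as C3-N8 with a bond order of 1.67 and C9-C3 with a bond order of 1.20. On how far each has come: C9-C2 has made 50% of its change in bond order, and C2-N8 has made 79% of its change in bond order. At the transition state, C9-C2 is less advanced than C2-N8. On average the two forming and breaking bonds stand at 65% of their change in bond order at the transition state. The charges the calculation gives are -0.04 e on C2, -0.32 e on N8 and 0.10 e on C9.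

The remaining question is how high the saddle point stands. On the convention: what follows is electronic energy at B3LYP-D3/TZVP in the gas phase wherever nothing else is named, with each barrier counted from the reactant as the data set optimised it on its own. The RGD1 data set reports no path followed from this saddle point at a DFT level; it assigned the saddle point to this reaction with a trained classifier; the energies, at B3LYP-D3/TZVP, are the set's own, and the bond orders and charges are ours, at B3LYP-D3(BJ)/def2-SVP on the set's geometries. The calculation gives a barrier of 65.2 kcal/mol in electronic energy at B3LYP-D3/TZVP in the gas phase (above the reactant as the data set optimised it on its own). Between the two sides it gives a reaction energy in electronic energy at B3LYP-D3/TZVP in the gas phase (between the molecules of the two sides, each as the data set optimised it on its own) that comes to 12.3 kcal/mol. For the way back there is a reverse barrier in electronic energy at B3LYP-D3/TZVP in the gas phase (above the product as the data set optimised it on its own) that comes to 52.9 kcal/mol.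

The verdicts can now be taken item by item. On the forming bond: the blind forecast of 2.15 Å for C9-C2 at the transition state was 0.16 Å too long. On the breaking bond: the forecast of 2.05 Å for C2-N8 was 0.42 Å too short. On the position of the saddle point: the blind forecast that the transition state would be central does not hold: the saddle point is late. On the barrier: the blind forecast of 40.0 kcal/mol for the barrier in electronic energy at B3LYP-D3/TZVP in the gas phase (above the reactant as the data set optimised it on its own) was 25.2 kcal/mol too low.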